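Student: Can you walk me through what happens, bond by bond, in `C[N-:6][N+:3]#[C:2]c1cc(F)cc(F)c1.C1C[C:5](=[O:1])C1>>C[N:6]1[N:3]=[C:2](c2cc(F)cc(F)c2)[O:1][C:5]12CCC2`?

Tutor: Start with the ring of five atoms in which the bonds change: C2, N3 and N6 from one molecule, O1 and C5 from the other. The step drawn here, read from left to right, is a 1,3-dipolar cycloaddition of a nitrile imine to a carbonyl group. Partner A is `C[N-:6][N+:3]#[C:2]c1cc(F)cc(F)c1`, which bears C2, N3 and N6, and partner B is `[O:1]=[C:5]1CCC1`, which bears O1 and C5.

Now read the drawing slowly. In partner A, C2 carries a phenyl ring with two fluorines and is triple-bonded to N3. N3 bears a formal positive charge, and its neighbour N6 bears a formal negative charge and a methyl group. Partner B has a four-membered carbon ring. That ring carries the carbonyl group, with C5 double-bonded to O1.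

Two bonds form, C2-O1 and N6-C5, and they close the new ring. O1-C5 drops to a single bond, and C2-N3 goes from triple to double as drawn. N6-N3 is drawn single on both sides. So the open questions are these: how long are the new bonds at the transition state, how far has each come, which partner gives up charge, and what does the bending cost?

Take the lengths. The optimised saddle-point structure has 2.09 Å for C2-O1 and 2.17 Å for N6-C5 at the transition state. The finished ring has a C2-O1 distance of 1.37 Å at the product end of the path and an N6-C5 distance of 1.47 Å.

How far has each bond come? For that we need a measure: by bond order is meant the Wiberg bond order in the IAO basis, by charge the IAO charge, at B3LYP-D3(BJ)/def2-SVP. On this measure, C2-O1 has covered 23% of the way to its product bond order at the transition state, and N6-C5 has covered 31% of the way to its product bond order. Across the pair, the two forming bonds have made 27% of their change in bond order on average, and the structure has a synchronicity of 0.86 at the transition state. What about the bonds that were there from the start? The saddle point carries a bond order of 2.08 for C2-N3 at the transition state, a bond order of 1.59 for O1-C5 and a bond order of 1.36 for N6-N3. Where does that place it between the two ends? The transition state is early, and the path has a single stage.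

From here on energies enter, and unless something else is named, an energy here is an electronic energy at ωB97M-V/def2-TZVP on geometries from B3LYP-D3(BJ)/def2-SVP in the gas phase and a barrier is counted from the complex of the two partners. Which partner gives electrons? For the frontier orbitals, the gap from the HOMO of partner B to the LUMO of partner A at B3LYP-D3(BJ)/def2-SVP, 5.2 eV, is larger than the gap from the HOMO of partner A to the LUMO of partner B at B3LYP-D3(BJ)/def2-SVP, 4.9 eV. In the charges, partner A has given up 0.14 e of charge at the transition state, and partner B has taken up 0.14 e of charge at the transition state.

What does it cost to bend each partner into shape? The electronic distortion energy of partner A at B3LYP-D3(BJ)/def2-SVP in the gas phase, 16.2 kcal/mol, is larger than that of partner B, 7.2 kcal/mol. Against that cost stands an electronic interaction energy of -22.7 kcal/mol between the two distorted partners at the transition state at B3LYP-D3(BJ)/def2-SVP in the gas phase.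

How high is the climb, then? The calculation finds a barrier of 11.7 kcal/mol in electronic energy above the complex of the two partners at ωB97M-V/def2-TZVP//B3LYP-D3(BJ)/def2-SVP in the gas phase. And where does the step end? It ends at the closed ring, with a reaction energy that comes to -51.4 kcal/mol in electronic energy between the minima at the two ends of the path at ωB97M-V/def2-TZVP//B3LYP-D3(BJ)/def2-SVP in the gas phase.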